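The structures as drawn, `COC(=O)[C:9]1=[CH:3][C@@H:1]2[C@H](c3nccs3)C[C@H:2]1[O:4][C:5]2=O>>COC(=O)[C:9]1=[CH:2]C[C@@H](c2nccs2)[CH:1]=[CH:3]1.O=[C:5]=[O:4]`, carry a methyl ester group on C9 and a thiazole ring on the saturated carbon bonded to C1. As drawn, from left to right, this step is a retro-Diels-Alder loss of carbon dioxide from the bicyclic adduct of a 2-pyrone and an alkene.

The reactant is a bridged bicycle with C1 and C2 as its bridgehead carbons, each bearing one hydrogen. Three bridges of two atoms run between these carbons. The first is the alkene bridge, in which C3 is bonded to C1, C9 is bonded to C2, and a double bond joins C3 and C9. The second is the lactone bridge, in which the carbonyl carbon C5 is bonded to C1 and the ring oxygen O4 is bonded to C2. The third is the saturated bridge: a carbon bearing the thiazole ring, bonded to C1, and a methylene carbon, bonded to C2. The bicycle holds three six-membered rings, each made of two bridges and the two bridgeheads.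

The surroundings of the reacting atoms differ from one end of the bicycle to the other. C1 carries the carbonyl carbon and stands next to the carbon with the thiazole ring, which is attached through its ring carbon between nitrogen and sulfur. C2 carries the ring oxygen and stands next to the methylene carbon. C3 bears only a hydrogen, whereas C9 bears the ester group.

Two bonds break, C1-C5 and C2-O4, and the lactone bridge departs as carbon dioxide. In that molecule O4-C5 rises to a double bond, and C5 also keeps its carbonyl oxygen. No bond forms between atoms that were unbonded in the reactant. Within the remaining ring, C1-C3 rises to a double bond, C9-C2 rises to a double bond, and C3-C9 drops to a single bond. The organic product is thus a cyclohexadiene with two conjugated double bonds. Its ester group stands on C9, an inner carbon of the diene. The carbon with the thiazole ring stays saturated and remains the one stereocentre of the product, whereas the reactant has three.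

At B3LYP-D3(BJ)/def2-SVP in the gas phase: electronic energies, counted from the minimum at the reactant end of the path; a bond's progress is the share made of its change in Wiberg bond order between the path's two ends. The step has a barrier of 31.2 kcal/mol and a reaction energy of -7.8 kcal/mol. The saddle point has C1-C5 at 1.82 Å (bond order 0.56) and C2-O4 at 2.18 Å (bond order 0.26). The 246 steps of its class, computed alike, have a median of 54% for how far the two breaking bonds have come at the saddle point, and eight of ten lie between 53% and 55%; here it is 55% on the mean: this step lies at the upper edge of that span, within a point of its end. Halved at the median of their reaction energies, -9.5 kcal/mol, these steps show a median of 54% at the saddle points of the more downhill half and of 54% in the other half: within a point of each other: in this class the two halves do not part; this step is of the less downhill half. From class to class: of the 167 classes computed alike, the third whose median reaction energies are the most downhill (-107.9 kcal/mol to -35.0 kcal/mol) has its classes' saddle points at a median of 26%, the middle third 39%, the third at the uphill end (-7.8 kcal/mol to +38.4 kcal/mol) 51%; this step's class, at -9.5 kcal/mol, is of the middle third; for related steps textbooks know this direction, the more downhill the earlier the saddle point, as the Hammond postulate. Of every 100 steps of this step's class 0 have the bond in C1-C5's place further along at the saddle point, 100 the one in C2-O4's place, and in 0 the two are level or no call can be made; in this step C2-O4 is the further along. A next step of this step's class has one point to allow for around the class's median: eight of ten or more of its steps keep within that.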